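What do the structures settle before any energy is named? The step as drawn is `O=[N+]([O-])/[C:4](=[CH:8]\COC[CH:5]=[CH2:7])[CH:9]=[CH2:1]>>O=[N+]([O-])[C:4]1=[CH:9][CH2:1][CH2:7][C@H:5]2COC[C@@H:8]21`. C4 carries the nitro group and stands in a double bond to C8. C4 also bears a vinyl group, whose inner carbon is C9 and whose end is C1. C8 carries a methylene group, and an ether oxygen links that methylene to a second one on C5. C5 stands in a double bond to the terminal carbon C7. Two bonds form, C8-C5 and C1-C7. C4-C9 rises to a double bond, and C8-C4, C9-C1 and C5-C7 each drop to a single bond. The product holds a six-membered carbon ring fused to a five-membered ring that contains the oxygen, and the nitro group stays on C4.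

The step drawn here, read from left to right, is an intramolecular Diels-Alder reaction.

What has to be known next is where the structures came from. The saddle point and the minima on both sides were optimised at B3LYP-D3(BJ)/def2-SVP, and at the saddle point the ring fusion is trans. Every other level named below is a single point on those structures. Two questions stay open. Which way does each change of level move the barrier, and how far? And what is the barrier at each level? Unless the sentence names something else, read every energy as electronic energy at B3LYP-D3(BJ)/def2-SVP in the gas phase and every barrier as measured from the reactant at its lowest located minimum.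

Begin with the shifts, taking the levels closest in name to the geometry's own. In electronic energy in the gas phase, the change from B3LYP-D3(BJ)/def2-SVP to B3LYP/6-31G(d)//B3LYP-D3(BJ)/def2-SVP raises the barrier, counted from the reactant at its lowest located minimum, by 2.7 kcal/mol. Staying with that basis set, in electronic energy in the gas phase, the change from B3LYP-D3(BJ)/def2-SVP to B3LYP-D3(BJ)/6-31G(d)//B3LYP-D3(BJ)/def2-SVP moves the barrier, counted from the reactant at its lowest located minimum, by 0.8 kcal/mol: the two values count as about the same. Back on the original basis set, with another functional, in electronic energy in the gas phase, the change from B3LYP-D3(BJ)/def2-SVP to PBE0-D3(BJ)/def2-SVP//B3LYP-D3(BJ)/def2-SVP lowers the barrier, counted from the reactant at its lowest located minimum, by 3.1 kcal/mol. Two levels remain, each with a functional and a basis set of its own. For one of them, in electronic energy in the gas phase, the change from B3LYP-D3(BJ)/def2-SVP to ωB97M-V/def2-TZVP//B3LYP-D3(BJ)/def2-SVP raises the barrier, counted from the reactant at its lowest located minimum, by 4.5 kcal/mol. For the other, in electronic energy in the gas phase, the change from B3LYP-D3(BJ)/def2-SVP to ωB97X-D/6-311+G(d,p)//B3LYP-D3(BJ)/def2-SVP raises the barrier, counted from the reactant at its lowest located minimum, by 4.8 kcal/mol.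

A shift alone leaves the sceptic asking for the barriers themselves. How high is the barrier at each level? One set of structures, the saddle point and the minima on both sides as optimised at B3LYP-D3(BJ)/def2-SVP, gives a barrier in electronic energy above the reactant at its lowest located minimum in the gas phase of 17.9 kcal/mol at B3LYP-D3(BJ)/def2-SVP, 20.6 kcal/mol at B3LYP/6-31G(d), 17.1 kcal/mol at B3LYP-D3(BJ)/6-31G(d), 14.8 kcal/mol at PBE0-D3(BJ)/def2-SVP, 22.4 kcal/mol at ωB97M-V/def2-TZVP and 22.7 kcal/mol at ωB97X-D/6-311+G(d,p).

And the reaction energy, at the same six levels? The calculation opens the row with a reaction energy that comes to -39.4 kcal/mol in electronic energy between the reactant and the product, each at its lowest located minimum at B3LYP-D3(BJ)/def2-SVP in the gas phase. The two levels with the other basis set show a reaction energy that comes to -38.1 kcal/mol in electronic energy between the reactant and the product, each at its lowest located minimum at B3LYP/6-31G(d)//B3LYP-D3(BJ)/def2-SVP in the gas phase and a reaction energy that comes to -40.0 kcal/mol in electronic energy between the reactant and the product, each at its lowest located minimum at B3LYP-D3(BJ)/6-31G(d)//B3LYP-D3(BJ)/def2-SVP in the gas phase. Next stands a reaction energy that comes to -50.9 kcal/mol in electronic energy between the reactant and the product, each at its lowest located minimum at PBE0-D3(BJ)/def2-SVP//B3LYP-D3(BJ)/def2-SVP in the gas phase. The row closes with a reaction energy that comes to -42.8 kcal/mol in electronic energy between the reactant and the product, each at its lowest located minimum at ωB97M-V/def2-TZVP//B3LYP-D3(BJ)/def2-SVP in the gas phase and a reaction energy that comes to -43.3 kcal/mol in electronic energy between the reactant and the product, each at its lowest located minimum at ωB97X-D/6-311+G(d,p)//B3LYP-D3(BJ)/def2-SVP in the gas phase.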